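`[CH2:3]=[S+:6][O-:9].CC/[CH:7]=[CH:1]/C=O>>CC[C@H:7]1[CH2:3][S:6][O:9][C@@H:1]1C=O`

`[CH2:3]=[S+:6][O-:9].CO/[CH:7]=[CH:1]/C=O>>CO[C@@H:7]1[CH2:3][S:6][O:9][C@H:1]1C=O`

The two reactions drawn here belong to one class: read from left to right, each is a 1,3-dipolar cycloaddition of a sulfine (a thiocarbonyl oxide) to an alkene.

The single change between the two structures is the group on C7: the ethyl member carries an ethyl group there, the methoxy member a methoxy group, bound through its oxygen. That group stands directly on an atom that gains a bond. In each reaction the sulfine has a methylene carbon, C3, doubly bonded to S6, which bears a positive charge and is singly bonded to O9, which bears a negative charge. The alkene has the double bond C7-C1, with a formyl group on C1. The new bonds C3-C7 and O9-C1 form; C3-S6 drops to a single bond, C7-C1 drops to a single bond, and no bond breaks. Each product is a neutral five-membered ring of C1, C7, C3, S6 and O9, with the formyl group on C1 and the ethyl or methoxy group on C7.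

The numbers compared are electronic energies in the gas phase; either member's barrier starts from the separated molecules; one set of geometries, from B3LYP-D3(BJ)/def2-SVP, serves both levels; gaps of 1.0 kcal/mol or less are left uncalled.

For the ethyl member the barrier at M06-2X/def2-TZVP is 18.0 kcal/mol, for the methoxy member it is 23.2 kcal/mol: the two lie 5.2 kcal/mol apart, and the ethyl member has the lower barrier.

At ωB97M-V/def2-TZVP the barrier is 18.7 kcal/mol for the ethyl member and 24.2 kcal/mol for the methoxy member; the gap is 5.5 kcal/mol, and the lower barrier is the ethyl member's.

Set against M06-2X/def2-TZVP, ωB97M-V/def2-TZVP moves the ethyl member's barrier by +0.7 kcal/mol and the methoxy member's by +1.0 kcal/mol; taken as the methoxy member's barrier less the ethyl member's, the gap is +5.2 kcal/mol at M06-2X/def2-TZVP and +5.5 kcal/mol at ωB97M-V/def2-TZVP, a move of 0.3 kcal/mol.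

Among 481 counted pairs that 378 reactions of the class form, barriers move by 0.3 kcal/mol in the median, gaps by 0.2 kcal/mol, each taken without its sign; in eight of ten pairs the gap moves by 0.4 kcal/mol at most; of the 337 pairs whose gap is called at M06-2X/def2-TZVP, the order at ωB97M-V/def2-TZVP is the same in 320, the reverse in none and too close to call in 17; the count takes in this pair too.

Should a further pair of this class come up, what the gap is at M06-2X/def2-TZVP serves as the estimate at ωB97M-V/def2-TZVP, and eight of ten stay within 0.4 kcal/mol of that; the barriers themselves move somewhat further: 0.3 kcal/mol in the median against 0.2 kcal/mol, less than twice as far; none of these numbers says how accurate either level is.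

Worked on this pair: a move of 0.3 kcal/mol, within the allowance of 0.4 kcal/mol; and the order stands: the lower barrier is the ethyl member's at M06-2X/def2-TZVP and at ωB97M-V/def2-TZVP.

How often such an estimate holds was counted on some computed cases of the class; for further cases it may hold less often.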